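Which bonds change between the two molecules of this step, and what sits at the reacting atoms? In `C[SiH:6](C)[O:2]/[CH:8]=[CH:7]\[C:1](C1CCC1)=[O:4]`, Si6 carries two methyl groups and one hydrogen, and its remaining bond joins it to O2, while C1, the carbon bonded to O4, carries a cyclobutyl group. The product is `C[SiH:6](C)[O:4]/[C:1](C1CCC1)=[CH:7]\[CH:8]=[O:2]`. As drawn, from left to right, this step is a 1,5-shift of a silyl group between the two oxygens of a silyl enol ether of a 1,3-dicarbonyl compound. In the reactant, O4 is the carbonyl oxygen of a ketone at C1, and O2 sits on the alkene carbon C8, which bears one hydrogen. C7 bears one hydrogen and links the alkene to the ketone carbon. O2 and C1 stand cis on the C7-C8 double bond. Si6 passes from O2 to O4 with its methyl groups and its hydrogen: O4-Si6 forms and O2-Si6 breaks. C1-C7 rises to a double bond, and O4-C1 drops to a single bond. C8-O2 rises to a double bond, and C7-C8 drops to a single bond. In the product, C8 is an aldehyde carbon bearing its hydrogen, and O4 sits on the alkene carbon C1. O4 and C8 stand cis on the C1-C7 double bond. The level is B3LYP-D3(BJ)/def2-SVP throughout, and the kind of energy is electronic; the geometries are those optimised in the gas phase, and a solvent model enters by single-point energies on them; barriers are heights above the reactant at its lowest located minimum. The barrier of this step is 6.9 kcal/mol in a conductor-like polarizable continuum model of acetonitrile, 6.7 kcal/mol in the SMD (solvation model based on density) continuum model of acetonitrile, and the shift is -0.2 kcal/mol. Looking at all 171 counted steps of this class, the median shift of the barrier is -0.2 kcal/mol; eight of ten lie between -0.3 kcal/mol and -0.2 kcal/mol; this step is one of the counted; it lies at the upper edge of that span. When a further step of the class is taken up, take 0.2 kcal/mol off the value in the conductor-like model of acetonitrile, and the result estimates that step's barrier in the SMD model of acetonitrile; the margin that goes with the estimate is 0.1 kcal/mol, the span's greatest distance from the median; the margin is on the shift alone, not on how true either model is. For the step at hand, 6.9 kcal/mol less 0.2 kcal/mol gives 6.7 kcal/mol, the very value computed in the SMD model of acetonitrile, to the tenth; had nothing been taken off, 0.2 kcal/mol would lie between the two.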